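Drawn out, the reactant of the hydrogen member is `C[C:6](=[N:9][CH2:4][CH2:2]C)[CH3:3]`, an imine whose nitrogen N9 carries a propyl chain and whose carbon C6 carries two methyl groups. One of these methyl carbons is C3, and it bears H3. The chain begins at C4, bonded to N9, and goes on to C2. Written as a whole, the reaction is `C[C:6](=[N:9][CH2:4][CH2:2]C)[CH3:3]>>C[C:6]([N:9]=[CH2:4])=[CH2:3].C[CH3:2]`. C3-H3 breaks, C4-C2 breaks, and C2-H3 forms. In the drawn product C3-C6 rises to a double bond, C6-N9 drops to a single bond, and C4-N9 rises to a double bond. The products are ethane, `CC`, and the azadiene `C=NC(=C)C`. At the transition state the reacting atoms form a ring of six atoms.

The hydroxy member, `C[C:6](=[N:9][CH:4](O)[CH2:2]C)[CH3:3]`, has the same skeleton with one hydrogen on C4 replaced by a hydroxy group. The changed group therefore sits directly on a reacting atom, the carbon that gives up its bond to C2 and becomes the carbon of the new double bond to N9.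

The forecaster reasoned that C4 would turn partly cationic as the electron pair of its bond to C2 goes off with C2. It expected an oxygen lone pair on C4 to relieve that deficiency, and it expected the same oxygen to stabilise the new double bond in the product. The forecaster thought that the transition state would share this character with the product, so it expected the hydroxy member to have the lower barrier by a gap of several units.

Before any energy, the convention: energies are given in electronic energy at B3LYP-D3/TZVP in the gas phase, unless something else is named, and a barrier is counted from the reactant as the data set optimised it on its own. The energies are the RGD1 data set's own, at B3LYP-D3/TZVP; the set assigned each saddle point to its reaction with a trained classifier and reports no path followed from any of them at a DFT level; bond orders and charges are ours, at B3LYP-D3(BJ)/def2-SVP on the data set's geometries. On which member it is, the blind forecast that the hydroxy member would have the lower barrier holds: the barrier in electronic energy at B3LYP-D3/TZVP in the gas phase (above the reactant as the data set optimised it on its own) for the hydrogen member, 74.5 kcal/mol, is higher than that for the hydroxy member, 61.0 kcal/mol. The calculation finds that the barrier in electronic energy at B3LYP-D3/TZVP in the gas phase (above the reactant as the data set optimised it on its own) of the hydroxy member lies 13.5 kcal/mol below that of the hydrogen member. As to the size of the gap, the blind forecast of 6.0 kcal/mol for the gap by which the hydroxy member would lie below the other, both barriers taken in electronic energy at B3LYP-D3/TZVP in the gas phase (above the reactant as the data set optimised it on its own), came out 7.5 kcal/mol too small.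

Now the two saddle points, bond by bond; the bond orders are of Wiberg's kind, in the IAO basis, at B3LYP-D3(BJ)/def2-SVP on the data set's geometries. The hydroxy group stands on C4. The bond to ask about next is C4-C2. Here the two members are about the same in the mean share of their change in bond order that the three forming and breaking bonds have made and the share of its change in bond order that C4-C2 has made, all at the transition state. Within the hydrogen member, at the transition state of the hydrogen member, C3-H3 is less advanced than C4-C2. In the other ring, at the transition state of the hydroxy member, C3-H3 is less advanced than C4-C2, and C4-C2 is further along than C2-H3 at the transition state of the hydroxy member.

Then the hydrogen transfer. For the bond that gives up H3, the share of its change in bond order that C3-H3 has made at the transition state of the hydrogen member, 46%, is larger than that at the transition state of the hydroxy member, 39%. For the bond that receives it, the share of its change in bond order that C2-H3 has made at the transition state of the hydroxy member, 36%, is smaller than that at the transition state of the hydrogen member, 42%. Inside each member the two bonds to H3 compare like this: C3-H3 and C2-H3 are about equally far along at the transition state of the hydrogen member, and C3-H3 and C2-H3 are about equally far along at the transition state of the hydroxy member.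

On how evenly the bonds of the ring change, the synchronicity at the transition state of the hydroxy member, 0.80, is smaller than that at the transition state of the hydrogen member, 0.87. For the position of the saddle point between the two sides, the transition state is central in both members. What remains is the energy of the product side, where the reaction energy in electronic energy at B3LYP-D3/TZVP in the gas phase (between the molecules of the two sides, each as the data set optimised it on its own) for the hydrogen member, 22.5 kcal/mol, is higher than that for the hydroxy member, 13.4 kcal/mol.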